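In the cyclopentadiene `C[B:7](C)[C@H:6]1[CH:2]=[CH:3][CH:9]=[C:8]1C1CC1`, C6 is the one saturated ring carbon: it bears a hydrogen and a dimethylboryl group, whose boron is B7. One ring neighbour of C6, namely C8, bears a cyclopropyl group, and the other, C2, bears a hydrogen. The step as drawn is `C[B:7](C)[C@H:6]1[CH:2]=[CH:3][CH:9]=[C:8]1C1CC1>>C[B:7](C)[C@@H:2]1[CH:6]=[C:8](C2CC2)[CH:9]=[CH:3]1`. The step drawn here, read from left to right, is a [1,5]-sigmatropic shift of a boryl group around a cyclopentadiene ring.

The five-membered ring of the reactant runs C6, C2, C3, C9, C8 and closes back to C6. Its two double bonds are C2-C3 and C9-C8, and C3-C9 is the single bond that links them. C3 and C9 each bear one hydrogen. Boron B7 carries two methyl groups and is bonded to C6 as its third neighbour; it is three-coordinate as drawn and bears no formal charge. The cyclopropyl group is joined to C8 through one of its carbons, and its three-membered ring stands unchanged on both sides of the arrow.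

One bond breaks and one forms at boron: B7-C6 breaks and B7-C2 forms, and C2 and C6 are directly bonded ring neighbours. The bond C6-C2 is single on both sides. Around the rest of the ring, C2-C3 drops to a single bond, C3-C9 rises to a double bond, C9-C8 drops to a single bond and C6-C8 rises to a double bond. The product `C[B:7](C)[C@H:2]1[CH:3]=[CH:9][C:8](C2CC2)=[CH:6]1` is again a cyclopentadiene, with C2 as its saturated carbon, bearing hydrogen and the dimethylboryl group, and with C8 and its cyclopropyl group now one ring atom away from C2.

Counted from the reactant at its lowest located minimum: electronic energies, gas phase, geometries from B3LYP-D3(BJ)/def2-SVP throughout. Between B3LYP/def2-SVP and B3LYP-D3(BJ)/def2-SVP this step's barrier moves by +0.5 kcal/mol: from 3.1 kcal/mol to 3.6 kcal/mol. The 38 steps of its class computed alike show +0.1 kcal/mol in the median for that change, eight of ten between -0.9 kcal/mol and +0.8 kcal/mol: this step lies inside that span. Between B3LYP/def2-SVP and B3LYP-D3(BJ)/def2-SVP the class's median move is small, +0.1 kcal/mol: on a next step of this class computed alike it is the allowance that counts: 1.0 kcal/mol around the barrier at B3LYP/def2-SVP with the median added, as in eight of ten or more of these steps. On this step itself 3.1 kcal/mol with the median added gives 3.2 kcal/mol, 0.4 kcal/mol from the 3.6 kcal/mol at B3LYP-D3(BJ)/def2-SVP: within that allowance; taken as it is, the barrier at B3LYP/def2-SVP misses that at B3LYP-D3(BJ)/def2-SVP by 0.5 kcal/mol; this step is itself among the 38 steps counted.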